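Reading the bonds to make and break off `C[Si](C)(C)O[C:8]1=[C:5](C)[CH2:3][O:6][C:4](=O)[CH2:9]1>>C[Si](C)(C)O[C:8]([C:5](C)=[CH2:3])=[CH2:9].O=[C:4]=[O:6]`, C9-C4 breaks, C3-O6 breaks, and no two atoms that start apart end up joined. The starting material is a six-membered ring ester, with one oxygen in the ring, one carbonyl group on the ring and one carbon-carbon double bond in the ring. C8 and C5 are the two ends of that double bond. C8 bears a trimethylsilyloxy group, and C5 bears a methyl group. C3 is a ring methylene with two hydrogens, joined to C5 on one side and to the ring oxygen O6 on the other. C9 is the second ring methylene, joined to C8 and to the carbonyl carbon C4. Freed from C9 and C3, the unit of C4, O6 and the carbonyl oxygen leaves as carbon dioxide, in which O6-C4 rises to a double bond. The four remaining ring carbons become an open-chain diene with methylene ends at C9 and C3: C9-C8 rises to a double bond, C5-C3 rises to a double bond, and C8-C5 drops to a single bond.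

The numbers of 36 reactions of our own computing, each, as drawn, a retro-hetero-Diels-Alder loss of carbon dioxide from a 3,6-dihydro-2-pyranone to a diene, stand together on a card (a summary in numbers, counted over reactions of one class) of this reaction's class; these reactions all start from a 3,6-dihydro-2-pyranone with groups at positions 4 and 5. The level is ωB97M-V/def2-TZVP//B3LYP-D3(BJ)/def2-SVP in the gas phase, the energies are electronic, and a barrier counts from the minimum at the reactant end of the path. From 35.6 kcal/mol to 48.6 kcal/mol run the middle eight tenths of the card's barriers; the median of all is 44.0 kcal/mol. On its own members, one left out at a time, the card's estimate errs by 3.0 kcal/mol on the mean and stays within two kcal/mol for 58% of them. The other members' median gives this reaction 44.0 kcal/mol. This reaction's barrier from the calculation itself is 34.5 kcal/mol. Of the card's barriers eight in ten fill a range, and this one lies under its lower end. The estimate came out 9.5 kcal/mol too high, a miss larger than the card's mean error of 3.0 kcal/mol. At the saddle point, for C9-C4 the card's middle eight tenths run from 1.69 Å to 1.80 Å, the card's estimate is 1.72 Å, the calculated length 1.66 Å; for C3-O6 the card's middle eight tenths run from 2.17 Å to 2.26 Å, the card's estimate is 2.21 Å, the calculated length 2.22 Å.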